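The bonds to be made and broken go by the atom labels of this reaction: `C[N+:2](=[CH2:1])[N-:9]C(=O)C(F)(F)F.FC(F)(F)C[C:8]#[CH:5]>>C[N:2]1[CH2:1][CH:5]=[C:8](CC(F)(F)F)[N:9]1C(=O)C(F)(F)F`.

As drawn, from left to right, this step is a 1,3-dipolar cycloaddition of an azomethine imine to an alkyne.

Which bonds are new on the product side? Two bonds form, C1-C5 and N9-C8. Each joins an atom of one reactant to an atom of the other. No bond breaks outright.

Which drawn bonds lose order? C1-N2 drops to a single bond. C5-C8, a triple bond in the alkyne, drops to a double bond.

What is each molecule on the left? `[CH2:1]=[N+:2](C)[N-:9]C(=O)C(F)(F)F` is the azomethine imine. Its N2 carries a formal positive charge, a methyl group, a double bond to the methylene carbon C1 and a single bond to N9. N9 carries a formal negative charge and a trifluoroacetyl group. `[CH:5]#[C:8]CC(F)(F)F` is a terminal alkyne: C5 bears one hydrogen, and C8 bears a methylene group that ends in a trifluoromethyl group.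

What stands on the right? The product is one neutral molecule, `CN1CC=C(CC(F)(F)F)N1C(=O)C(F)(F)F`, with a five-membered ring that holds two adjacent nitrogens.

What sits at the reacting atoms in that ring? C1 is a methylene carbon with N2 and C5 as its neighbours. C5 and C8 are the two alkene carbons, and C8 is bonded to N9. N9 has three bonds, to N2, to C8 and to the carbonyl carbon of the trifluoroacetyl group.

The energies are electronic, in the gas phase; the geometries come from B3LYP-D3(BJ)/def2-SVP and stay the same at both levels; each reaction energy is taken between the separate, relaxed molecules of the two sides. This step's reaction energy reads -57.2 kcal/mol at M06-2X/def2-TZVP and -61.0 kcal/mol at ωB97M-V/def2-TZVP: a shift of -3.8 kcal/mol. Over 448 counted steps of this class, the shift has a median of -3.5 kcal/mol, eight of ten from -4.1 kcal/mol to -2.6 kcal/mol; among those counted, this step lies inside that span. For a further step of this class, the class's rule gives that step's reaction energy at ωB97M-V/def2-TZVP as the one at M06-2X/def2-TZVP less 3.5 kcal/mol, with a margin of 0.9 kcal/mol (how far that span reaches from its median); it is the shift's spread that the margin measures: how near either level comes to the true value is another matter. This step by the rule: -57.2 kcal/mol less 3.5 kcal/mol comes to -60.7 kcal/mol; at ωB97M-V/def2-TZVP the calculation gives -61.0 kcal/mol, a gap of 0.3 kcal/mol, inside the margin; taken over unchanged, the value at M06-2X/def2-TZVP would lie 3.8 kcal/mol from the one at ωB97M-V/def2-TZVP.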